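`CO[C:9]1=[CH:1][C@@H:8]2[C:2](=O)[O:7][C@H:10]1[C:11](C)=[C:5]2OC>>CO[c:9]1[cH:1][cH:8][c:5](OC)[c:11](C)[cH:10]1.O=[C:2]=[O:7]`

`CO[C:5]1=[C:11](C)[C@H:10]2[C:9](C(F)(F)F)=[CH:1][C@@H:8]1[C:2](=O)[O:7]2>>O=[C:2]=[O:7].CO[c:5]1[cH:8][cH:1][c:9](C(F)(F)F)[cH:10][c:11]1C`

As drawn, from left to right, either reaction is a retro-Diels-Alder loss of carbon dioxide from the bicyclic adduct of a 2-pyrone and an alkyne.

Both the methoxy member and the trifluoromethyl member start from one skeleton. Six carbon atoms, C1, C9, C10, C11, C5 and C8 in ring order, form a six-membered ring with two double bonds, C1-C9 and C5-C11. C8 and C10, each carrying a hydrogen, stand opposite each other in that ring as the bridgeheads. A lactone bridge of two atoms spans them: C2, a carbonyl carbon, is bonded to C8, O7 is bonded to C10, and C2-O7 joins the two. In both members C5 carries a methoxy group, C11 a methyl group and C1 a hydrogen.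

The drawn change is common to the two as well: C8-C2 and C10-O7 break, and no bond forms. The bridge leaves as carbon dioxide, made up of C2, O7 and the carbonyl oxygen, and the six-membered ring remains as a benzene ring, with hydrogens on C1, C8 and C10.

The one group that differs stands on C9: a methoxy group in the methoxy member, a trifluoromethyl group in the trifluoromethyl member. C9 belongs to neither breaking bond. It is bonded directly to C10, an end of C10-O7, and C1 stands between it and C8, an end of C8-C2. The group stays on C9 in the benzene product of each member.

Both members' barriers are counted from the reactant at its lowest located minimum; which barrier is the lower is said only for gaps over 1.0 kcal/mol; one set of geometries, from B3LYP-D3(BJ)/def2-SVP, serves both levels; all barriers here are electronic energies in the gas phase.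

The methoxy member comes to a barrier of 12.6 kcal/mol at B3LYP-D3(BJ)/def2-SVP, the trifluoromethyl member to one of 11.7 kcal/mol: 0.9 kcal/mol apart, and so too close to call.

At ωB97M-V/def2-TZVP the barrier is 17.1 kcal/mol for the methoxy member and 15.9 kcal/mol for the trifluoromethyl member: the trifluoromethyl member has the lower barrier, by 1.2 kcal/mol.

The change from B3LYP-D3(BJ)/def2-SVP to ωB97M-V/def2-TZVP moves the methoxy member's barrier by +4.5 kcal/mol and the trifluoromethyl member's by +4.2 kcal/mol; with its sign, as the trifluoromethyl member's barrier less the methoxy member's, the gap reads -0.9 kcal/mol and then -1.2 kcal/mol: a move of 0.3 kcal/mol.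

Taking the counted pairs of the class together, 329 pairs of 247 reactions, the median size of a barrier's move is 4.9 kcal/mol, that of a gap's move 0.2 kcal/mol; 0.4 kcal/mol or less is the move of eight gaps in ten; taken over the 129 pairs whose gap is called at B3LYP-D3(BJ)/def2-SVP: the same order at ωB97M-V/def2-TZVP in 118, the other order in none, too close to call in 11; this pair is among those counted.

When a further pair of the class is taken up, what the gap is at B3LYP-D3(BJ)/def2-SVP serves as the estimate at ωB97M-V/def2-TZVP, and eight of ten stay within 0.4 kcal/mol of that; the barriers themselves move at least twice as far: 4.9 kcal/mol in the median against 0.2 kcal/mol; the 0.4 kcal/mol comes from the spread of the gaps' moves and says nothing of the error of either level.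

For this pair the gap's move is 0.3 kcal/mol: within the 0.4 kcal/mol that covers eight cases of ten; the order of the two is too close to call at B3LYP-D3(BJ)/def2-SVP and called at ωB97M-V/def2-TZVP, with the trifluoromethyl member the lower.

How often such an estimate holds was counted on some computed cases of the class; for further cases it may hold less often.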